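`C[n:5]1[n:7][n:8][c:2](CC2OCCO2)[n:6]1>>C[N-:5][N+:6]#[C:2]CC1OCCO1.[N:7]#[N:8]`

`CCCC[c:2]1[n:8][n:7][n:5](C)[n:6]1>>CCCC[C:2]#[N+:6][N-:5]C.[N:8]#[N:7]`

One class holds both reactions shown: taken from left to right as drawn, either one is a loss of dinitrogen from a 2-substituted tetrazole to a nitrile imine.

One group separates the two structures: where the 1,3-dioxolan-2-yl member carries a 1,3-dioxolan-2-yl group, the propyl member carries a propyl group. Each left-hand side is a single molecule, a five-membered ring of one carbon and four nitrogens, with a methyl group on one nitrogen. Each right-hand side holds two molecules: dinitrogen and an open chain. The labels mean the same in both members, and the account of the bonds serves for both. C2-N8 breaks and N5-N7 breaks, and the ring is gone. N7-N8 and C2-N6 are ring bonds on the left-hand side, and each is drawn as a triple bond on the right-hand side. N7 and N8 make up the dinitrogen. The chain holds C2, N6 and N5 in a row, with a positive charge on N6 and a negative charge on N5, which bears the methyl group. The changed group sits on no atom whose bonds change. It is attached to the methylene carbon bonded to C2, on the left-hand side and on the right-hand side alike. On the right-hand side, that methylene carbon stands at the end of the chain away from N5.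

Both reaction energies are defined alike: the difference between the separate, relaxed molecules of the two sides, with the left-hand side subtracted; lower means further towards the negative; at 1.0 kcal/mol or less apart, two reaction energies are too close to call; structures are not part of the comparison: reactants and products are the gas-phase ones in both media; what is compared throughout is the electronic reaction energy at B3LYP-D3(BJ)/def2-SVP. For the reaction energy in the gas phase the calculation returns 25.2 kcal/mol for the 1,3-dioxolan-2-yl member and 27.4 kcal/mol for the propyl member: the 1,3-dioxolan-2-yl member is lower in reaction energy by 2.2 kcal/mol. The 1,3-dioxolan-2-yl member's reaction energy in a conductor-like polarizable continuum model of acetonitrile amounts to 28.0 kcal/mol, the propyl member's to 29.8 kcal/mol, so that the 1,3-dioxolan-2-yl member lies 1.8 kcal/mol lower. On paper, the propyl member's reaction forwards and the 1,3-dioxolan-2-yl member's backwards add up to an exchange, whose energy is the propyl member's reaction energy less the 1,3-dioxolan-2-yl member's. The 1,3-dioxolan-2-yl member's reaction energy shifts by +2.8 kcal/mol between the gas phase and the conductor-like model of acetonitrile; the propyl member's shifts by +2.4 kcal/mol; the difference reads +2.2 kcal/mol in the gas phase and +1.8 kcal/mol in the conductor-like model of acetonitrile and so changes by 0.4 kcal/mol. Within the class (46 counted pairs from 46 reactions), a pair's difference changes by a median of 0.6 kcal/mol, against 2.2 kcal/mol for a reaction energy alone, both as sizes; in eight pairs out of ten the change is 1.6 kcal/mol or less; ranking is possible in the gas phase for 29 pairs: in the conductor-like model of acetonitrile the ranking comes out the same in 23, opposite in none, too close to call in 6; this pair was itself counted. For a pair of the class that was not counted, take the difference in the conductor-like model of acetonitrile to be its value in the gas phase: within 1.6 kcal/mol of that value eight times out of ten; the ranking is kept in 23 of 29 ranked pairs; single reaction energies are shifted at least twice as much, 2.2 kcal/mol against 0.6 kcal/mol in the median; the 1.6 kcal/mol reflects how the differences scatter, not how accurate the continuum model is. This pair: a change of 0.4 kcal/mol in the difference, within the 1.6 kcal/mol that covers eight pairs in ten; in the gas phase as in the conductor-like model of acetonitrile, the lower reaction energy belongs to the 1,3-dioxolan-2-yl member.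

How often such an estimate holds was counted on some computed cases of the class; for further cases it may hold less often.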